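`C[c:5]1c(=O)o[cH:4][cH:6][cH:3]1.c1csc([C:9]#[CH:7])c1`

A methyl group sits on C5 of the pyrone ring, next to the carbonyl carbon, and a thiophene ring sits on C9 of the terminal alkyne, in the step `C[c:5]1c(=O)o[cH:4][cH:6][cH:3]1.c1csc([C:9]#[CH:7])c1>>C[C@:5]12C(=O)O[C@H:4]([CH:6]=[CH:3]1)[CH:7]=[C:9]2c1cccs1`. The step drawn here, read from left to right, is a Diels-Alder reaction of a 2-pyrone with an alkyne.

On the left stand two molecules. The pyrone is a six-membered ring that holds one oxygen atom and a carbonyl group. Each of C3 and C6 bears a hydrogen, and C4 bears a hydrogen and is bonded to the ring oxygen. The alkyne carries a hydrogen on C7, and its thiophene ring is bonded to C9 through the carbon next to sulfur. On the right stands one molecule, a bicyclic ester.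

Two bonds are new on the product side: C5-C9 forms between the carbon with the methyl group and the carbon with the thiophene ring, and C4-C7 forms between the carbon beside the ring oxygen and the alkyne carbon that bears a hydrogen. No bond drawn on the left is gone. C5-C3 and C6-C4 each drop to a single bond, C3-C6 rises to a double bond, and the triple bond C9-C7 becomes a double bond. C5 now has four carbon neighbours: the methyl carbon, the carbonyl carbon, C3 and C9. Three two-atom bridges join C5 and C4: the carbonyl carbon with the ring oxygen, C3 with C6, and C9 with C7. Both C5 and C4 are drawn with a defined configuration.

The geometries come from B3LYP-D3(BJ)/def2-SVP and stay the same at both levels; all energies are electronic energies in the gas phase; by reaction energy is meant the difference between the separate, relaxed molecules of the two sides. From B3LYP-D3(BJ)/def2-SVP to B3LYP-D3(BJ)/def2-TZVP this step's reaction energy goes from -33.5 kcal/mol to -26.7 kcal/mol, a shift of +6.8 kcal/mol. In this class, with 389 steps counted, the median shift is +7.0 kcal/mol and eight of ten fall between +6.3 kcal/mol and +8.0 kcal/mol; this step is among those counted and lies inside that span. For a further step of this class, add 7.0 kcal/mol to the value at B3LYP-D3(BJ)/def2-SVP, and the result estimates that step's reaction energy at B3LYP-D3(BJ)/def2-TZVP, with a margin of 1.0 kcal/mol, as far as that span reaches from the median; what the margin covers is the shift's spread among the counted steps, not the error of either level. This step by the rule: -33.5 kcal/mol plus 7.0 kcal/mol comes to -26.5 kcal/mol; the value computed at B3LYP-D3(BJ)/def2-TZVP is -26.7 kcal/mol, a gap of 0.2 kcal/mol, inside the margin. On the same geometries the more reliable ωB97M-V/def2-TZVP gives this step a reaction energy of -36.4 kcal/mol.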